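What sits on the reacting atoms in `CCC(=O)[C:1]([N:5](C)[CH2:6][CH:3]=[CH2:4])=[CH2:2]`? C1 carries the propanoyl group and is double-bonded to the methylene end C2. N5 is bonded to C1, to a methyl group and to the allyl carbon C6, and the allyl chain runs on through C3 to the terminal C4.

Which bonds must change to reach `CCC(=O)/[C:1](=[N:5]\C)[CH2:2][CH2:4][CH:3]=[CH2:6]`? C2-C4 forms and N5-C6 breaks. C1-N5 rises to a double bond, and so does C6-C3. C2-C1 drops to a single bond, and so does C3-C4. The reacting atoms form a ring of six atoms at the transition state, a chair.

How high would the climb be, judged from the structures alone? The forecaster reasoned that the nitrogen lone pair is delocalised through the C1-C2 double bond into the ketone (a mistake, since with both groups on C1 the lone pair reaches C2 but not the ketone), and that giving this up in part should cost something. It reasoned that the same lone pair should loosen the bond to the allyl group, and that the two carbon ends should be well matched partners. The forecaster thought the methyl group could sit comfortably in the chair, and it thought the propanoyl group would be mostly a spectator.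

What would the step release? The forecaster expected the exchange of single and double bonds between carbon and nitrogen to pay. It reasoned that the imine would stay conjugated with the ketone, but that the lost delocalisation should trim the gain.

A convention comes before any energy: barriers are counted from the reactant at its lowest located minimum; unless something else is named they are given in electronic energy, in the gas phase, at ωB97M-V/def2-TZVP//B3LYP-D3(BJ)/def2-SVP.

For this saddle point the calculation finds a barrier in electronic energy above the reactant at its lowest located minimum at ωB97M-V/def2-TZVP//B3LYP-D3(BJ)/def2-SVP in the gas phase that comes to 39.5 kcal/mol. The blind forecast of 27.0 kcal/mol for the barrier in electronic energy above the reactant at its lowest located minimum at ωB97M-V/def2-TZVP//B3LYP-D3(BJ)/def2-SVP in the gas phase lies 12.5 kcal/mol under the calculated value.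

From where else can the count start? Taken along the path itself, there is a barrier in electronic energy above the minimum at the reactant end of the path at ωB97M-V/def2-TZVP//B3LYP-D3(BJ)/def2-SVP in the gas phase that comes to 39.5 kcal/mol.

What do other levels make of the same geometries? Side by side, with the saddle point and the minima on both sides kept as optimised at B3LYP-D3(BJ)/def2-SVP, the barrier in electronic energy above the reactant at its lowest located minimum in the gas phase comes to 36.1 kcal/mol at B3LYP-D3(BJ)/def2-SVP, 34.3 kcal/mol at B3LYP-D3(BJ)/def2-TZVP, 38.0 kcal/mol at M06-2X/6-311+G(d,p), 40.0 kcal/mol at ωB97X-D/def2-TZVP and 39.5 kcal/mol at ωB97M-V/def2-TZVP. Against the geometry's own level, in electronic energy in the gas phase, the change from B3LYP-D3(BJ)/def2-SVP to B3LYP-D3(BJ)/def2-TZVP//B3LYP-D3(BJ)/def2-SVP lowers the barrier, counted from the reactant at its lowest located minimum, by 1.8 kcal/mol. Next, in electronic energy in the gas phase, the change from B3LYP-D3(BJ)/def2-SVP to M06-2X/6-311+G(d,p)//B3LYP-D3(BJ)/def2-SVP raises the barrier, counted from the reactant at its lowest located minimum, by 1.9 kcal/mol. Further, in electronic energy in the gas phase, the change from B3LYP-D3(BJ)/def2-SVP to ωB97X-D/def2-TZVP//B3LYP-D3(BJ)/def2-SVP raises the barrier, counted from the reactant at its lowest located minimum, by 3.9 kcal/mol.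

Between the two sides the computed result is a -5.6 kcal/mol reaction energy in electronic energy between the separate, relaxed molecules of the two sides at ωB97M-V/def2-TZVP//B3LYP-D3(BJ)/def2-SVP in the gas phase. On that quantity, the blind forecast of -13.0 kcal/mol for the reaction energy in electronic energy between the separate, relaxed molecules of the two sides at ωB97M-V/def2-TZVP//B3LYP-D3(BJ)/def2-SVP in the gas phase lies 7.4 kcal/mol under the calculated value.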